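Notes to self, a comparison of two groups. Start with the drawing: `Fc1c(F)c(F)c([C:6]#[N+:4][CH2-:7])c(F)c1F.c1coc([C:1]#[N:9])n1>>Fc1c(F)c(F)c([C:6]2=[N:4][CH2:7][N:9]=[C:1]2c2ncco2)c(F)c1F`. One partner is `[CH2-:7][N+:4]#[C:6]c1c(F)c(F)c(F)c(F)c1F`, a chain of three atoms: C6 triple-bonded to N4, N4 with the formal plus, and C7 as the methylene end with the formal minus. The pentafluorophenyl group hangs directly on C6. In the other member an isopropyl group takes that place, as in `[CH2-][N+]#CC(C)C`, and nothing else in the reaction differs. The second partner, `[N:9]#[C:1]c1ncco1`, serves both members. It carries a five-membered ring with oxygen and nitrogen in it, and on that ring a cyano group. Its carbon is C1 and its nitrogen is N9.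

Bonds as drawn: C6-C1 forms and C7-N9 forms, so a new ring closes through C6, N4, C7, N9 and C1. That puts the changed group directly on an atom that takes on a new bond, with C7, the other carbon taking on a new bond, at the other side of N4.

Open questions for these notes. How high is the barrier with each group on C6? What happens at C6-C1, the bond that starts at the substituted atom? What happens at C7-N9, at the other end of the chain? Does anything differ at C7 at all? And where does each step end?

Energies now. Energies are given in electronic energy at ωB97M-V/def2-TZVP//B3LYP-D3(BJ)/def2-SVP in the gas phase and a barrier is counted from the separated molecules, unless something else is named. On swapping the group, going from the isopropyl member to the pentafluorophenyl member raises the barrier in electronic energy above the separated molecules at ωB97M-V/def2-TZVP//B3LYP-D3(BJ)/def2-SVP in the gas phase by 1.8 kcal/mol, from 0.4 kcal/mol to 2.2 kcal/mol. Beside that goes a second view of the pair: the barrier in electronic energy above the separated molecules at B3LYP-D3(BJ)/def2-SVP in the gas phase for the pentafluorophenyl member, -0.7 kcal/mol, is higher than that for the isopropyl member, -2.7 kcal/mol. Now to where each step ends: the reaction energy in electronic energy between the separate, relaxed molecules of the two sides at ωB97M-V/def2-TZVP//B3LYP-D3(BJ)/def2-SVP in the gas phase for the isopropyl member, -73.6 kcal/mol, is lower than that for the pentafluorophenyl member, -70.9 kcal/mol.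

On to the transition states, each looked at in turn. Charges are IAO charges and bond orders are Wiberg bond orders in the IAO basis, at B3LYP-D3(BJ)/def2-SVP. On their place along the path, the transition state is early in both members. The group stands on C6. The bond to ask about now is C6-C1, then C7-N9 at the other end of the chain, and alongside them the charges on the atoms that join up. Going through these for both members, the two members are about the same in the share of its change in bond order that C6-C1 has made, the share of its change in bond order that C7-N9 has made, the charge on C6, the charge on C1 and the charge on N9, all at the transition state.

That leaves C7, the methylene end, which carries the formal minus in the drawn reactant and lies beyond N4 as seen from the changed group. In the calculation, the charge on C7 at the transition state of the pentafluorophenyl member, -0.15 e, is more positive than that at the transition state of the isopropyl member, -0.19 e. Does the charge on C7 at the transition state go along with the barrier here? In this pair the lower barrier in electronic energy above the separated molecules at ωB97M-V/def2-TZVP//B3LYP-D3(BJ)/def2-SVP in the gas phase goes with the more negative charge on C7 at the transition state.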